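The case under discussion is `COc1cccc([C@H:1]2O[CH2:4][CH:9]=[CH:3]2)c1>>COc1cccc(-[c:1]2o[cH:4][cH:9][cH:3]2)c1.[H][H]`. Read as drawn, the left side is a dihydrofuran, a five-membered ring of four carbon atoms and one oxygen atom. The ring oxygen is bonded to C1 and to C4, the two saturated ring carbons. C1 carries H1 and an aryl group, a six-membered carbon ring that bears a methoxy group meta to the point of attachment. C1 is also a stereocentre as drawn. C4 carries H4 and a second hydrogen, with no other substituent. C3 and C9 are the two alkene carbons, each with one hydrogen, joined by the one double bond of the ring; C3 is bonded to C1 and C9 is bonded to C4.

The right side shows the same ring skeleton as a furan, with the aryl group still on C1, beside a molecule of dihydrogen built from H1 and H4. Nothing enters, and the aryl group and its methoxy group appear unchanged on both sides. The bond changes can be read directly from the two sides. H1-C1 breaks, C4-H4 breaks and H1-H4 forms, so two carbon-hydrogen bonds are lost and one hydrogen-hydrogen bond is made. C1-C3 rises to a double bond, C9-C4 rises to a double bond and C3-C9 drops to a single bond. The stereocentre at C1 is gone on the right side, where C1 and C4 each bear three neighbours. The oxygen atom keeps its bonds to C1 and C4 on both sides. All of these changes belong to the same step, with one saddle point between the dihydrofuran and the pair of products.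

No structure was relaxed in a solvent: each number there rests on single points at the gas-phase geometries and is set against the gas phase; energies are electronic, at B3LYP-D3(BJ)/def2-SVP, the barrier counted from the minimum at the reactant end of the path; 0.5 kcal/mol or less counts as about the same. The calculation gives this step a barrier of 48.1 kcal/mol in the gas phase. Acetonitrile raises the barrier by 0.5 kcal/mol in the conductor-like model and raises it by 0.5 kcal/mol in SMD: both count as about the same as in the gas phase. Toluene raises the barrier by 0.3 kcal/mol in the conductor-like model and raises it by 0.4 kcal/mol in SMD: both count as about the same as in the gas phase. Acetonitrile and toluene leave the barrier about where the other does, 0.2 kcal/mol apart, both in the conductor-like model. Charges are IAO charges. The named atoms are H1 and H4, the two hydrogens that leave, C1 and C4, the ring carbons that carry them, and C3 and C9, the two alkene carbons; at them H1-C1 and C4-H4 break, H1-H4 forms, C1-C3 and C9-C4 rise to double bonds and C3-C9 drops to a single bond. The named atoms bear 0.15 e less charge, whatever its sign, at the transition state than at the reactant end of the path. Take 100 steps computed alike whose named atoms bear over 0.10 e less charge, signs aside, at the transition state: acetonitrile in the conductor-like model lowers the barrier in 31 of them, leaves it about the same in 36 and raises it in 33; this step is among the 36 with about the same barrier; in SMD acetonitrile leaves this step's barrier about the same.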